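Question: the step `[H]/N=C(\N)[N:4](C)[O:7][CH2:8]C>>[H]/N=C(\N)[N+:4](C)([O-:7])[CH2:8]C` has to make C8-N4 and break C8-O7; what does its barrier come to at two levels of theory, where does it stand among the steps of its class, and what allowance belongs to a next step of that class?

A class here gathers steps in which the same bonds change; in this step a carbon-nitrogen bond forms and a carbon-oxygen bond breaks; its fellow members are steps that start from one molecule, from two public data sets, recomputed here. In the steps of one class the same bonds change and the same ones share an atom; the members have at most 10 non-hydrogen atoms.

The reactant is a neutral guanidine with an ethoxy group on one nitrogen. Its central carbon carries three nitrogens: an imine nitrogen with one hydrogen, an amino nitrogen, and N4. N4 has three single bonds, to the central carbon, to a methyl group and to O7. O7 has two single bonds, to N4 and to C8. C8 is the methylene carbon of the ethyl group, and besides O7 it bears two hydrogens and a methyl group. No atom of the reactant carries a formal charge. In the step the ethyl group passes from O7 to N4 within the one molecule, attached through C8 on both sides of the arrow. New in the product is the bond C8-N4: N4 now bears four single bonds and a formal positive charge, and O7 now bears one single bond and a formal negative charge.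

Both barriers are electronic energies in the gas phase, counted from the minimum at the reactant end of the path, on geometries from B3LYP-D3(BJ)/def2-SVP. -3.1 kcal/mol: by so much this step's barrier moves from M06-2X/def2-TZVP, 72.1 kcal/mol, to ωB97M-V/def2-TZVP, 69.0 kcal/mol. Of its class 120 steps are computed alike: for them that move has a median of -2.3 kcal/mol, and eight of ten lie between -3.1 kcal/mol and -0.2 kcal/mol: this step lies at the lower edge of that span. The barrier at ωB97M-V/def2-TZVP of a next step computed alike is estimated by its barrier at M06-2X/def2-TZVP with the class's median added, give or take 2.1 kcal/mol: of the steps counted, eight of ten or more bear that out. With nothing added this step's barriers at M06-2X/def2-TZVP and at ωB97M-V/def2-TZVP lie 3.1 kcal/mol apart; once the median is added the distance is 0.8 kcal/mol (the sum: 69.8 kcal/mol): within the allowance. This step belongs to the 120 steps counted.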